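I start with what is drawn. The reactant is `C/C(=C\N)CN(C)C#N`, with labels `C/[C:8](C[N:5](C)[C:3]#N)=[CH:9]\N`. C8 and C9 are joined by a double bond. C8 carries a methyl group and a methylene group. That methylene leads to N5. N5 carries a methyl group of its own and the cyano carbon C3. C9 carries one hydrogen and an amino group. So the chain from C9 runs through C8 and the methylene to N5, and C3 hangs on N5.

Now the product, `C[N:5]1C[C@@:8]1(C)[C@H:9](N)[C:3]#N`. The cyano group sits on C9. N5, the methylene carbon and C8 make a three-membered ring. I list the changes. C9-C3 forms. N5-C8 forms. N5-C3 breaks. C8-C9 drops to a single bond. The reacting atoms C9, C3, N5 and C8 form a ring of four atoms at the transition state.

What would one expect from the structures alone? The forecaster mistakenly reasoned that the amino group pushes electron density onto C9, whereas in an enamine the electron-rich carbon is the far one, here C8. Having taken C9 for the nucleophile, it reasoned that C3 would be the only electrophilic site, so that the attack of C9 on C3 should open the reaction. The forecaster thought that N5-C3 would lengthen in the same motion. Closure of the ring was expected to come afterwards, since C8 would have to pyramidalise. The forecaster pictured a path in two stages over one saddle point, an ionic-looking stage and then a ring-closing stage. The saddle point was expected near the middle of the overall change. For the barrier the forecaster argued that the cyanamide should be a poor electrophile and that N5-C3 should be a strong bond to break. It reasoned that charge separation would find poor support without a medium and that the product's small ring should leave little driving force.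

Now I walk the path. Two conventions come in here. On the energies, barriers are counted from the minimum at the reactant end of the path; unless something else is named they are given in electronic energy, in the gas phase, at B3LYP-D3(BJ)/def2-SVP. On the bonds, the bond orders are of Wiberg's kind, in the IAO basis.

I look at the three bonds near the reactant end of the stretch. In the calculation, 2% into the stretch of the path in which the bonds change, the electronic energy at B3LYP-D3(BJ)/def2-SVP in the gas phase stands at 38.2 kcal/mol above the minimum at the reactant end of the path; C9-C3 is 2.17 Å long (bond order 0.13), N5-C8 is 2.22 Å long (0.03), N5-C3 is 1.34 Å long (1.17).

Where is the top? The transition state lies at 50% of the stretch of the path in which the bonds change. The climb comes out as a 69.4 kcal/mol barrier in electronic energy above the minimum at the reactant end of the path at B3LYP-D3(BJ)/def2-SVP in the gas phase. A second level on the same geometry puts beside it a 68.8 kcal/mol barrier in electronic energy above the minimum at the reactant end of the path at ωB97M-V/def2-TZVP//B3LYP-D3(BJ)/def2-SVP in the gas phase. On that height, the blind forecast of 38.0 kcal/mol for the barrier in electronic energy above the minimum at the reactant end of the path at B3LYP-D3(BJ)/def2-SVP in the gas phase lies 31.4 kcal/mol under the calculated value.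

And the place of the saddle point among the bond changes? The blind forecast that the transition state would be central holds: judged by how far the bond changes have come, the transition state is central.

Next I ask how the bonds stand relative to each other at the top. The bond orders there show that at the transition state, N5-C8 is less advanced than C9-C3.

I move past the top and look at the same three bonds again. Computed there, 75% into the stretch of the path in which the bonds change, the electronic energy at B3LYP-D3(BJ)/def2-SVP in the gas phase stands at 56.6 kcal/mol above the minimum at the reactant end of the path; C9-C3 is 1.52 Å long (bond order 0.94), N5-C8 is 1.56 Å long (0.85), N5-C3 is 1.77 Å long (0.41).

Which of the two new bonds changes when? As to the sequence, the blind forecast that C9-C3 would change before N5-C8 along the path holds: along the path C9-C3 changes before N5-C8. For the breaking bond, along the path N5-C3 lags behind C9-C3.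

What remains is the shape of the whole path. The blind forecast that the path would run in two stages does not hold: the path runs in one stage.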